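`CC(C)/[CH:8]=[S+:2]/[O-:1].CNC(=O)[CH:3]=[CH2:4]>>CNC(=O)[C@@H:3]1[O:1][S:2][C@@H:8](C(C)C)[CH2:4]1`

`CC(C)/[CH:8]=[S+:2]/[O-:1].C1CC([CH:3]=[CH2:4])C1>>CC(C)[C@@H:8]1[S:2][O:1][C@@H:3](C2CCC2)[CH2:4]1`

One class holds both reactions shown: taken from left to right as drawn, either one is a 1,3-dipolar cycloaddition of a sulfine (a thiocarbonyl oxide) to an alkene.

Both reactions have the same sulfine on the left-hand side, `CC(C)/[CH:8]=[S+:2]/[O-:1]`, in which C8 carries an isopropyl group and is doubly bonded to S2, and S2, with a formal positive charge, is singly bonded to O1, with a formal negative charge. Beside it stands an alkene with a terminal methylene carbon, C4, doubly bonded to C3: `CNC(=O)[CH:3]=[CH2:4]` in the methylcarbamoyl member, `C1CC([CH:3]=[CH2:4])C1` in the cyclobutyl member. The right-hand side of each reaction is one neutral molecule, `CNC(=O)[C@@H:3]1[O:1][S:2][C@@H:8](C(C)C)[CH2:4]1` for the methylcarbamoyl member and `CC(C)[C@@H:8]1[S:2][O:1][C@@H:3](C2CCC2)[CH2:4]1` for the cyclobutyl member, with a five-membered ring of O1, S2, C8, C4 and C3. Two bonds form in both reactions: C8-C4 and O1-C3. C8-S2 drops to a single bond. C4-C3 drops to a single bond. The formal charges on S2 and O1 are gone from the right-hand side. The one group that is changed stands on C3: a methylcarbamoyl group, joined through its carbonyl carbon, in the methylcarbamoyl member, and a cyclobutyl group, joined through a ring carbon, in the cyclobutyl member. C3 is an atom whose bonds change, and the group is attached directly to it on both sides of each reaction.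

Lower means more negative or less positive, and a lower member is named only where the two differ by more than 1.0 kcal/mol; the four reaction energies are computed at B3LYP-D3(BJ)/def2-SVP for the gas phase; either member's reaction energy is a difference between the separate, relaxed molecules of the two sides: right-hand side less left-hand side; neither kind of energy has structures of its own: structures and harmonic frequencies are those of B3LYP-D3(BJ)/def2-SVP; in the free energies the temperature is 298.15 K and each molecule is an ideal gas at 1 atm; both reactions join two molecules into one; the entropy lost with the free motion of two molecules enters only the free energy, with a plus sign. The reaction energies in electronic energy are -48.9 kcal/mol (the methylcarbamoyl member) and -46.8 kcal/mol (the cyclobutyl member), so that the methylcarbamoyl member lies 2.1 kcal/mol lower. The methylcarbamoyl member's reaction energy in free energy amounts to -30.5 kcal/mol, the cyclobutyl member's to -28.3 kcal/mol, so that the methylcarbamoyl member lies 2.2 kcal/mol lower. Run the cyclobutyl member's reaction forwards and the methylcarbamoyl member's backwards, on paper: the energy of that exchange is the cyclobutyl member's reaction energy less the methylcarbamoyl member's. The shifts from electronic energy to free energy are +18.4 kcal/mol (the methylcarbamoyl member) and +18.5 kcal/mol (the cyclobutyl member): the difference goes from +2.1 kcal/mol to +2.2 kcal/mol, a change of 0.1 kcal/mol. The count for this class covers 480 pairs built from 376 reactions: 0.5 kcal/mol is the median size of a difference's change, 18.6 kcal/mol that of a reaction energy's shift; in eight pairs out of ten the change is 1.0 kcal/mol or less; 374 pairs can be ranked in electronic energy, and in free energy the ranking is unchanged in 337, reversed in none and lost, as too close, in 37; that count includes this pair. In the case of one more pair from this class, no correction is applied: the difference in electronic energy is taken over in free energy, and eight times out of ten that misses by 1.0 kcal/mol or less; in 337 of the 374 ranked pairs the lower member stays the same; single reaction energies are shifted at least twice as much, 18.6 kcal/mol against 0.5 kcal/mol in the median; the counts compare one setting with the other and give no verdict on the harmonic treatment. This pair: a change of 0.1 kcal/mol in the difference, within the 1.0 kcal/mol that covers eight pairs in ten; in electronic energy as in free energy, the lower reaction energy belongs to the methylcarbamoyl member.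

How often such an estimate holds was counted on some computed cases of the class; for further cases it may hold less often.

A basis as small as def2-SVP describes oxidised sulfur poorly. The electronic reaction energies are better taken from ωB97M-V/def2-TZVP, which on the same geometries gives -39.3 kcal/mol for the methylcarbamoyl member and -37.9 kcal/mol for the cyclobutyl member.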